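The substrate `c1cc2c(cc1)C(=O)[C@](C2)([CH2:9])C1c2c(CC=1)cccc2` has its radical centre on C9, a methylene carbon with two hydrogens. Its only other neighbour is a quaternary ring carbon, which is bonded to the ketone carbon of the indanone and also carries an indenyl group. The ketone and the indenyl alkene therefore sit close to C9, but neither is bonded to it. In the methyl acrylate `[CH2:7]=[CH:6]C(=O)OC`, C6 bears the ester group and C7 is the terminal methylene of the alkene. The product is `[CH2:9]([C@]1(C2c3c(cccc3)CC=2)C(c2c(cccc2)C1)=O)[CH2:7][CH:6]C(OC)=O`, in which the radical centre lies on C6, next to the ester group. As drawn, the step is an attack of a carbon radical on an alkene bearing an acceptor group. One bond forms, C9-C7, and C7-C6 becomes a single bond; no bond breaks.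

How close do C9 and C7 stand at the saddle point, and how much has the alkene bond stretched there? The computation finds C9-C7 measuring 2.31 Å at the saddle, with C7-C6 of length 1.35 Å at the saddle. For comparison, the two alkene carbons have a C7-C6 separation of 1.32 Å at the start of the path and C7-C6 measuring 1.48 Å at the end of the path. The joined carbons show a C9-C7 length of 1.54 Å at the end of the path.

How high does the barrier lie, and on which side of zero does the step lie? Gas-phase free energy (low modes after Grimme, 298 K, 1 atm) is meant, counted from the two partners' complex. The neural network potential OrbMol v2 produced both geometries and energies. The addition has an 8.0 kcal/mol barrier. For the step as a whole, the calculation shows a -21.5 kcal/mol reaction energy, from one end of the path to the other. The barrier is counted from one arrangement and conformer of the partners, and a lower one is not ruled out. The potential was built to copy ωB97M-V with def2-TZVPD.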